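The question is how far the barrier of the step `C[C:5](=[C:6](\C)N)/[C:9](N)=[CH:3]\C>>C[C:5]1=[C:9](N)[CH:3](C)[C:6]1(C)N` differs from one level of theory to another.

The ring in which the bonds change at the saddle point holds four reacting atoms: C3, C9, C5 and C6. In the drawn reactant these atoms stand in an open chain. C3 carries a hydrogen and a methyl group and is double-bonded to C9; C9 carries an amino group and is joined to C5; C5 carries a methyl group and is double-bonded to C6; C6 carries a methyl group and an amino group. The new bond is C6-C3, which closes the four-membered ring of the drawn product `C[C:5]1=[C:9](N)[CH:3](C)[C:6]1(C)N`. In the same step C9-C3 drops to a single bond, C9-C5 rises to a double bond, and C5-C6 drops to a single bond.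

The saddle point and the minima on both sides of it were optimised at B3LYP-D3(BJ)/def2-SVP in the gas phase, the geometry's own level. The levels B3LYP/def2-SVP and M06-2X/def2-TZVP are single points on those geometries. What does going to each of these levels do to the barrier? And how high is the barrier at each level?

Unless something else is named, an energy here is an electronic energy at B3LYP-D3(BJ)/def2-SVP in the gas phase, and a barrier is counted from the minimum at the reactant end of the path. Start with the level that keeps the basis set of the geometry's own level. Going from B3LYP-D3(BJ)/def2-SVP to B3LYP/def2-SVP//B3LYP-D3(BJ)/def2-SVP, in electronic energy in the gas phase, moves the barrier, counted from the minimum at the reactant end of the path, by 0.4 kcal/mol, which counts as about the same. The next level has another functional and another basis set. Going from B3LYP-D3(BJ)/def2-SVP to M06-2X/def2-TZVP//B3LYP-D3(BJ)/def2-SVP, in electronic energy in the gas phase, raises the barrier, counted from the minimum at the reactant end of the path, by 4.7 kcal/mol.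

The barriers themselves come next, in the same order of levels, beginning at the geometry's own level. The barrier in electronic energy above the minimum at the reactant end of the path in the gas phase, always with the saddle point and the minima on both sides as optimised at B3LYP-D3(BJ)/def2-SVP, comes to 45.6 kcal/mol at B3LYP-D3(BJ)/def2-SVP, 46.0 kcal/mol at B3LYP/def2-SVP and 50.4 kcal/mol at M06-2X/def2-TZVP.

What remains is the energy between the two ends of the path, the reactant and the product with its new ring. The geometry's own level gives a reaction energy in electronic energy between the minima at the two ends of the path at B3LYP-D3(BJ)/def2-SVP in the gas phase that comes to 8.9 kcal/mol. Next in the order stands a reaction energy in electronic energy between the minima at the two ends of the path at B3LYP/def2-SVP//B3LYP-D3(BJ)/def2-SVP in the gas phase that comes to 8.4 kcal/mol. The third entry for these two minima is a reaction energy in electronic energy between the minima at the two ends of the path at M06-2X/def2-TZVP//B3LYP-D3(BJ)/def2-SVP in the gas phase that comes to 7.9 kcal/mol.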